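`CC(=O)OC[C@:4]1([N:1](C)C)[N:3]=[N:8]1`

How do I read the two calculated figures for this step, and what do they tell me about a further step of its class?

Start at the carbon that reacts. C4 carries a dimethylamino group through N1, and it also carries a methylene carbon bonded to the oxygen of an acetate ester. Its other two bonds go to N3 and N8, which carry no substituents. The whole step as drawn is `CC(=O)OC[C@:4]1([N:1](C)C)[N:3]=[N:8]1>>CC(=O)OC[C:4][N:1](C)C.[N:3]#[N:8]`.

The step drawn here, read from left to right, is a loss of dinitrogen from a diazirine to a carbene.

On the left stands one molecule, `CC(=O)OC[C:4]1([N:1](C)C)[N:3]=[N:8]1`. Its ring has three members, C4, N3 and N8, and the two nitrogens in it are joined by a double bond. On the right stand two molecules. One is the carbene `CC(=O)OC[C:4][N:1](C)C`, in which C4 has two neighbours, N1 and the methylene carbon, and carries no hydrogen. The other is dinitrogen, `[N:3]#[N:8]`, made up of N3 and N8. Two bonds are gone on the product side: C4-N3 and C4-N8 break, and the ring is gone with them. No new bond joins atoms that were apart in the reactant. N3-N8 is drawn double on the left and triple on the right.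

All energies are electronic energies in the gas phase; the two levels differ in how the energy is computed, not in the structures: the geometries are those of B3LYP-D3(BJ)/def2-SVP; each reaction energy is taken between the separate, relaxed molecules of the two sides.

At B3LYP-D3(BJ)/def2-SVP this step's reaction energy is -15.1 kcal/mol; at B3LYP-D3(BJ)/def2-TZVP it is -23.4 kcal/mol; the shift is -8.3 kcal/mol.

Among the 107 steps counted for this class, the same change of level shifts the reaction energy by -7.9 kcal/mol in the median, by -8.5 kcal/mol to -7.2 kcal/mol in eight of ten; among those counted, this step lies inside that span.

As to a further step of the class, take 7.9 kcal/mol off its reaction energy at B3LYP-D3(BJ)/def2-SVP to estimate the one at B3LYP-D3(BJ)/def2-TZVP, give or take 0.7 kcal/mol, as far as that span reaches from the median; it is the shift's spread that the margin measures: how near either level comes to the true value is another matter.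

Applied to this step, the rule turns -15.1 kcal/mol into -23.0 kcal/mol (less 7.9 kcal/mol); the value computed at B3LYP-D3(BJ)/def2-TZVP is -23.4 kcal/mol; the two values lie 0.4 kcal/mol apart, inside the margin.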